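`C1(C)(C)S(=O)(=O)[C@H]2N(C([C@@H]2C/C=C/C=O)=O)[CH:5]1.C([CH:1]=[CH2:2])#N`

In the substrate, C5 is a carbon radical that sits on the lactam nitrogen and next to the ring carbon with the two methyl groups, and that dimethyl carbon is bonded to the sulfone sulfur; in the acrylonitrile, C1 carries the cyano group and C2 is the open methylene end: `C1(C)(C)S(=O)(=O)[C@H]2N(C([C@@H]2C/C=C/C=O)=O)[CH:5]1.C([CH:1]=[CH2:2])#N>>C(#N)[CH:1][CH2:2][C@H:5]1C(S([C@@H]2[C@H](C(=O)N21)C/C=C/C=O)(=O)=O)(C)C`. As drawn, the step is an attack of a carbon radical on an alkene that bears an acceptor group. The new bond C5-C2 forms, and C2-C1 turns into a single bond. In the product the unpaired electron sits on C1, next to the cyano group.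

What should this cost? The forecaster reasoned that the nitrogen lone pair would make the radical fairly nucleophilic and well matched to the acrylonitrile. It thought the lactam carbonyl and the sulfone should temper this. The forecaster expected a small penalty from the two methyl groups. It reasoned that this stabilised radical should be less reactive than a simple alkyl radical. The forecaster argued that these polar partners should stick together in the gas phase. It reasoned that attack should cost part of that binding and add to the barrier. The forecaster judged that trading a pi bond for a carbon-carbon sigma bond should release energy. It concluded that the transition state should be early.

The optimised transition state shows a C5-C2 distance of 2.24 Å at the saddle beside a C2-C1 length of 1.36 Å at the saddle. The forecast of 2.29 Å for C5-C2 is 0.05 Å longer than the calculated value. The reactant side has a C2-C1 length of 1.33 Å in the path's first minimum. On the product side there is a C2-C1 distance of 1.49 Å at the product end and a C5-C2 distance of 1.53 Å at the product end of the path.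

Now the energies. Both geometries and energies stem from OrbMol v2 (a neural network potential). The scale is gas-phase electronic energy, from the two partners' complex. How high is the step? The calculation gives a barrier that comes to 7.5 kcal/mol. The blind forecast of 8.0 kcal/mol for the barrier lies 0.5 kcal/mol over the calculated value. The energy balance of the step is a -22.6 kcal/mol reaction energy between the minima at either end. The barrier is counted from one arrangement and conformer of the partners, and a lower one is not ruled out. The potential imitates ωB97M-V in def2-TZVPD.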